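Groups at the reacting atoms, straight off the drawing: `CCC[C:7]#[N+:4][S-:2].CO[CH:5]=[CH2:6]>>CCC[C:7]1=[N:4][S:2][C@@H:5](OC)[CH2:6]1`. The step drawn here, read from left to right, is a 1,3-dipolar cycloaddition of a nitrile sulfide to an alkene.

The nitrile sulfide `CCC[C:7]#[N+:4][S-:2]` offers three atoms in a row: C7, N4 and S2. C7 carries the propyl chain and is triple-bonded to N4. N4 has a formal plus charge and no substituent of its own; its only neighbours are C7 and S2. S2 is the terminal atom, with a formal minus charge, and is bonded to N4 alone. So the two ends of this three-atom unit look nothing alike: a carbon with an alkyl chain at one end, a bare sulfur at the other.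

The alkene `CO[CH:5]=[CH2:6]` is methyl vinyl ether. C5 holds one hydrogen and the methoxy oxygen. C6 is the methylene end, with two hydrogens and no substituent. Its two ends differ as well: one bears oxygen, the other bears only hydrogens.

The drawing fixes which ends meet: the propyl-bearing C7 pairs with the methylene carbon C6, and S2 pairs with the oxygen-bearing C5. Two bonds form, C7-C6 and S2-C5. C6-C5 drops to a single bond. C7-N4 is drawn triple on the left and double on the right.

The product `CCC[C:7]1=[N:4][S:2][C@@H:5](OC)[CH2:6]1` has a new five-membered ring, made of C7, N4, S2, C5 and C6, and it carries no formal charges. C5 is now a stereocentre bearing the methoxy group, one hydrogen, S2 and C6.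

On geometries from B3LYP-D3(BJ)/def2-SVP throughout: electronic energies in the gas phase, with barriers from the separated molecules. 3.2 kcal/mol at B3LYP-D3(BJ)/def2-SVP, 5.9 kcal/mol at B3LYP-D3(BJ)/def2-TZVP: this step's barrier moves by +2.7 kcal/mol between the two. Of its class 453 steps are computed alike: for them that move has a median of +3.0 kcal/mol, and eight of ten lie between +2.2 kcal/mol and +4.1 kcal/mol: this step lies inside that span. The barrier at B3LYP-D3(BJ)/def2-SVP with the class's median added came within 1.1 kcal/mol of the barrier at B3LYP-D3(BJ)/def2-TZVP in eight of ten or more of these steps: allow for as much on a next step of the class. For this step the sum is 6.2 kcal/mol and the barrier at B3LYP-D3(BJ)/def2-TZVP 5.9 kcal/mol: 0.3 kcal/mol apart, within the allowance.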